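On seeing `CC(C)(C)[CH:4]=[N+:5]([O-])[O-].[CH2:8]=[O:3]>>CC(C)(C)[C@@H:4]([N+:5](=O)[O-])[CH2:8][O-:3]`, the forecaster thought of C4 as a stabilised nucleophile, its charge shared with N5 and the two nitro oxygens.

As drawn, from left to right, this step is an addition of a nitronate to an aldehyde, the carbon-carbon step of the Henry reaction.

Partner A is `CC(C)(C)[CH:4]=[N+:5]([O-])[O-]`, which bears C4 and N5, and partner B is `[CH2:8]=[O:3]`, which bears O3 and C8.

Before anything is weighed, the drawing has to be read. C4 carries one hydrogen and a tert-butyl group and is drawn double to N5, which bears two oxygens. C8 carries two hydrogens and is drawn double to O3. On the right of the arrow, C4-C8 forms. C4-N5 drops to a single bond, and the bond from N5 to one of its oxygens rises to a double bond. C8-O3 drops to a single bond, and O3 carries a negative charge. Three things have to be known about this step: how long the forming bond is at the saddle point, where that saddle point lies along the path, and how high it stands.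

The forecaster reasoned that formaldehyde would be very reactive, with nothing on C8 to donate into the carbonyl. The forecaster judged that the tert-butyl group should raise the barrier somewhat, but it reasoned that formaldehyde would keep that cost in bounds. It expected the loss of freedom of two separate molecules to add an entropy cost on top of a small electronic barrier. The forecaster inferred its figure for the barrier from these two costs. The forecaster assumed the addition to be exergonic, and it reasoned that the transition state should then be early. It expected the two carbons to stand still apart at that point.

Each of these claims now has to be tested, and the saddle point comes before anything read from it. Is it a true saddle point? The optimised structure has a single imaginary frequency of 229i cm-1.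

How close have the two carbons come there? The finished bond has a C4-C8 distance of 1.60 Å at the product end of the path. The saddle point has a C4-C8 distance of 2.06 Å at the transition state. The forecast of 2.15 Å for C4-C8 came out 0.09 Å too long, which counts as a hit.

A distance alone leaves open how much bonding the two carbons share and what has become of the two double bonds. The bond orders are of Wiberg's kind, in the IAO basis and the charges are IAO charges, at B3LYP-D3(BJ)/ma-def2-SVP (with p functions on hydrogen). The forming bond shows a bond order of 0.43 for C4-C8 at the transition state, and C4-C8 has covered 45% of the way to its product bond order. The two bonds drawn double on the left show a bond order of 1.19 for C4-N5 and a bond order of 1.52 for C8-O3. The blind forecast that the transition state would be early does not hold: the transition state is central.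

How much charge has crossed between the partners by this point? Partner A has given up 0.40 e of charge at the transition state, and partner B has taken up 0.40 e of charge at the transition state.

Which pair of frontier orbitals lies closer, the one from partner A to partner B or the reverse? Partner A has the HOMO of partner A at -5.2 eV at B3LYP-D3(BJ)/ma-def2-SVP (with p functions on hydrogen), and partner B has the LUMO of partner B at -1.7 eV at B3LYP-D3(BJ)/ma-def2-SVP (with p functions on hydrogen). The gap from the HOMO of partner B to the LUMO of partner A at B3LYP-D3(BJ)/ma-def2-SVP (with p functions on hydrogen), 7.7 eV, is larger than the gap from the HOMO of partner A to the LUMO of partner B at B3LYP-D3(BJ)/ma-def2-SVP (with p functions on hydrogen), 3.5 eV.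

The remaining questions are questions of energy, and their terms have to be fixed: barriers are counted from the separated molecules; unless something else is named they are given in free energy (harmonic, 1 M), in a conductor-like polarizable continuum model of dimethyl sulfoxide, at ωB97M-V/def2-TZVP//B3LYP-D3(BJ)/ma-def2-SVP (with p functions on hydrogen); the geometries were optimised in that medium too.

What does it cost to bend each partner into its shape at the saddle point? The electronic distortion energy of partner A at B3LYP-D3(BJ)/ma-def2-SVP (with p functions on hydrogen) in a conductor-like polarizable continuum model of dimethyl sulfoxide, 6.3 kcal/mol, is smaller than that of partner B, 8.7 kcal/mol.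

What do the two distorted partners get back from each other? The calculation gives an electronic interaction energy of -18.0 kcal/mol between the two distorted partners at the transition state at B3LYP-D3(BJ)/ma-def2-SVP (with p functions on hydrogen) in a conductor-like polarizable continuum model of dimethyl sulfoxide.

Where does the path end? The two sides of the step differ by a reaction energy of 2.8 kcal/mol in free energy (harmonic, 1 M) between the separate, relaxed molecules of the two sides at ωB97M-V/def2-TZVP//B3LYP-D3(BJ)/ma-def2-SVP (with p functions on hydrogen) in a conductor-like polarizable continuum model of dimethyl sulfoxide.

One number is left to ask for, and it should be asked of more than one functional: how high is the barrier? On the geometries optimised at B3LYP-D3(BJ)/ma-def2-SVP (with p functions on hydrogen), the saddle point's and those of the minima on both sides, the barrier in free energy (harmonic, 1 M) above the separated molecules in a conductor-like polarizable continuum model of dimethyl sulfoxide comes to 8.7 kcal/mol at B3LYP-D3(BJ)/ma-def2-SVP (with p functions on hydrogen), 9.0 kcal/mol at B3LYP-D3(BJ)/def2-TZVP, 11.2 kcal/mol at M06-2X/def2-TZVP, 11.2 kcal/mol at ωB97X-D/def2-TZVP and 11.5 kcal/mol at ωB97M-V/def2-TZVP. The blind forecast of 13.0 kcal/mol for the barrier in free energy (harmonic, 1 M) above the separated molecules at ωB97M-V/def2-TZVP//B3LYP-D3(BJ)/ma-def2-SVP (with p functions on hydrogen) in a conductor-like polarizable continuum model of dimethyl sulfoxide came out 1.5 kcal/mol too high, which counts as a hit.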